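Take the groups on the reacting atoms as you see them drawn: `FC(F)(F)O[CH2:5][C:2][Cl:6]>>FC(F)(F)O/[CH:5]=[CH:2]/[Cl:6]`. What sits on C2, the carbon in the middle of the left-hand structure? It carries the chlorine, Cl6, and it is bonded to C5, and those are its only two neighbours. Now go to C5. On the left it holds two hydrogens, one of which is called H5 here, and it is bonded to C2 and to an oxygen. That oxygen links C5 to a carbon with three fluorines on it, so the substituent on C5 is a trifluoromethoxy group. You therefore have chlorine on one reacting carbon and the oxygen of that group on the other, with the trifluoromethyl group one atom further out.

As drawn, from left to right, this step is a 1,2-shift of hydrogen in a singlet carbene.

What has to change to get from left to right? Follow H5. On the left it is bonded to C5, and on the right it stands on C2. So H5-C5 breaks and H5-C2 forms. And the link between the two carbons? It is a single bond on the left and a double bond on the right, so C5-C2 rises to a double bond in the same step. Now count the neighbours, which you can do straight from the drawing. C2 goes from two neighbours to three: C5, Cl6 and H5. C5 goes from four neighbours to three: C2, the oxygen and its remaining hydrogen. What is the product, then? It is an alkene in which each carbon of the double bond bears one hydrogen, with the trifluoromethoxy group on C5 and the chlorine on C2. Which parts are drawn alike on the two sides? The three carbon-fluorine bonds and both carbon-oxygen bonds are. H5 is the one atom that changes its place, and apart from that move every other atom keeps its neighbours.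

A bond's progress is the share made of its change in Wiberg bond order from end to end of the path; the energies, electronic, in the gas phase, at B3LYP-D3(BJ)/def2-SVP, count from the minimum at the reactant end of the path. 12.2 kcal/mol is the barrier, -60.3 kcal/mol the reaction energy. The saddle point in numbers: H5-C2 1.37 Å (bond order 0.41) and H5-C5 1.29 Å (bond order 0.49). The 74 steps of its class, computed alike, have a median of 48% for how far the two forming and breaking bonds have come at the saddle point, and eight of ten lie between 38% and 52%; here it is 43% on the mean: this step lies inside that span. Up to a reaction energy of -53.6 kcal/mol, their median, these steps make up the more downhill half, with saddle points at a median of 44%; the other half at 51%: in this class the bonds have come less far at the saddle points of the more downhill steps; this step is of the more downhill half. The 116 classes computed alike, cut in three by their median reaction energies: in the most downhill third (-107.7 kcal/mol to -31.9 kcal/mol) the classes' saddle points lie at a median of 27%, in the middle third at 40%, in the third at the uphill end (-6.0 kcal/mol to +37.8 kcal/mol) at 51%; this step's class, at -53.6 kcal/mol, is of the first third; for related steps textbooks know this direction, the more downhill the earlier the saddle point, as the Hammond postulate. In this step's class the bonds have come within 10 points of the class's median in eight of ten or more of the steps: so much to allow for on a next step of the class; less far the more downhill that next step is.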